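The trimethylsilyl member: `C[Si](C)(C)/[CH:7]=[CH:1]/[CH2:3][B:5](Cl)Cl>>C[Si](C)(C)[C@H:7]([CH:1]=[CH2:3])[B:5](Cl)Cl`. The 3,5-difluorophenyl member: `Fc1cc(F)cc(/[CH:7]=[CH:1]/[CH2:3][B:5](Cl)Cl)c1>>Fc1cc(F)cc([C@H:7]([CH:1]=[CH2:3])[B:5](Cl)Cl)c1`. The pair shown is made of two reactions of a single class: from left to right as drawn, a 1,3-borotropic shift of an allylboron compound each time.

Both members share a three-carbon chain, C3, C1 and C7, and a boron atom, B5, that carries two chlorines. On the left-hand side of each, B5 sits on C3, a methylene carbon, and the double bond joins C1 and C7. On the right-hand side, B5 sits on C7, and C3 is a terminal methylene carbon. For both members, B5-C7 forms and B5-C3 breaks. C3-C1 rises to a double bond, and C1-C7 drops to a single bond. C7 on the right-hand side is a stereocentre, drawn with one configuration, and bears B5, C1, a hydrogen and the changed group.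

That group is the one difference between the members. The trimethylsilyl member has a silicon atom with three methyl groups on C7. The 3,5-difluorophenyl member has a benzene ring on C7, joined through a ring carbon, with a fluorine at each meta position. On both sides of each reaction, the group sits directly on C7, an atom whose bonds change.

A difference of 1.0 kcal/mol or less is too close to call; above that, the lower reaction energy is the more negative or less positive one; the structures of reactants and products were optimised once, at B3LYP-D3(BJ)/def2-SVP, and their harmonic frequencies come from that level too; one definition serves both members: right-hand side less left-hand side, taken between the reactant and the product, each at its lowest located minimum; the level B3LYP-D3(BJ)/def2-SVP and the gas phase are common to the four reaction energies; a molecule's zero-point-corrected energy takes in, beside the electronic energy, the energy that its harmonic vibrations keep at absolute zero. In electronic energy the trimethylsilyl member shows a reaction energy of -5.6 kcal/mol, the 3,5-difluorophenyl member one of 6.2 kcal/mol; the trimethylsilyl member's reaction energy is the lower of the two, by 11.8 kcal/mol. For the reaction energy in the zero-point-corrected energy the calculation returns -5.4 kcal/mol for the trimethylsilyl member and 5.9 kcal/mol for the 3,5-difluorophenyl member: a difference of 11.3 kcal/mol, and the trimethylsilyl member lies lower. The difference, the 3,5-difluorophenyl member's reaction energy less the trimethylsilyl member's, is what a formal exchange would cost or give: the 3,5-difluorophenyl member's reaction forwards together with the trimethylsilyl member's backwards. Between electronic energy and the zero-point-corrected energy the shifts in reaction energy are +0.2 kcal/mol for the trimethylsilyl member, -0.3 kcal/mol for the 3,5-difluorophenyl member: the difference goes from +11.8 kcal/mol to +11.3 kcal/mol, a change of 0.5 kcal/mol. From 89 reactions of this class 88 pairs were formed and counted: a pair's difference changes by a median of 0.4 kcal/mol, against 0.2 kcal/mol for a reaction energy alone, both as sizes; in eight pairs out of ten the change is 0.6 kcal/mol or less; of 69 pairs with a lower member in electronic energy, that member is still the lower in the zero-point-corrected energy in 69, the other one in none, and the call is too close in none; this pair is part of that count. Given a further pair from this class, take the difference in the zero-point-corrected energy to be its value in electronic energy: within 0.6 kcal/mol of that value eight times out of ten; of the 69 ranked pairs the ranking survives in 69; in this class one reaction energy alone shifts no more than a difference changes: 0.2 kcal/mol against 0.4 kcal/mol in the median; whether the harmonic treatment is right in itself, these counts do not say. This pair: a change of 0.5 kcal/mol in the difference, within the 0.6 kcal/mol that covers eight pairs in ten; the trimethylsilyl member stays the lower member, in electronic energy and in the zero-point-corrected energy.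

How often such an estimate holds was counted on some computed cases of the class; for further cases it may hold less often.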